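Reading `O=C(c1ccco1)[C@H]1C[C@@H:1]2[N:4]=[N:2][C@H:8]1[CH:6]=[N:3]2>>O=C(c1ccco1)[C@H]1C[CH:1]=[N:3][CH:6]=[CH:8]1.[N:2]#[N:4]` as drawn, the groups on and next to the reacting atoms come up front. C1 and C8 are the two bridgeheads of the reactant `O=C(c1ccco1)[C@H]1C[C@H:1]2[N:3]=[CH:6][C@@H:8]1[N:2]=[N:4]2`, and each bears one hydrogen. Next to C8 stands a ring methine that holds the acyl group: a ketone carbonyl, joined on its other side to a furan ring at the carbon beside the furan oxygen. Next to C1 stands a plain methylene, which links C1 to that methine. C6 bears one hydrogen, and N2, N3 and N4 bear nothing. Three bridges of two atoms each join C1 and C8: N4 and N2, with a double bond between them; N3 and C6, also with a double bond; and the methylene with the methine. On the right stand `O=C(c1ccco1)[C@@H]1C=CN=CC1` and `N#N`. The larger product has one six-membered ring with one nitrogen in it, and the acyl group is still on its methine.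

The step drawn here, read from left to right, is a retro-Diels-Alder loss of dinitrogen from the bicyclic adduct of an azine and an alkene.

Now the account of the bonds. Two bonds break, C8-N2 and N4-C1, and each joins a bridgehead carbon to a nitrogen of the nitrogen bridge. No new bond forms between atoms that were apart. N2 and N4 leave as dinitrogen, and N2-N4 rises to a triple bond. In the ring that stays behind, C1-N3 rises to a double bond, N3-C6 drops to a single bond, and C8-C6 rises to a double bond. C1 and C8 keep their hydrogens. The ketone and the furan ring are drawn alike on both sides. In the product the acyl-bearing methine stands next to C8 of the new C8-C6 double bond, and the methylene stands next to C1 of the new C1-N3 double bond. The two breaking bonds differ, as drawn, in their surroundings: C8 has the methine and C6 as neighbours, C1 has the methylene and N3. How far have C8-N2 and N4-C1 come at the saddle point, and where does this step stand among its like?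

How far a bond has come means the share that it has made of its change in Wiberg bond order between the path's two ends; energies are electronic, at B3LYP-D3(BJ)/def2-SVP, in the gas phase, counted from the minimum at the reactant end of the path. 7.4 kcal/mol up to the saddle point, -32.6 kcal/mol from end to end of the path. At the saddle point C8-N2 measures 1.86 Å (bond order 0.56) and N4-C1 measures 1.78 Å (bond order 0.60). 38%: so far, on the mean, the two breaking bonds have come at the saddle point; over 376 steps of the class, computed alike, the median is 39%, and the middle eight tenths run from 36% to 42%: this step lies inside that span. Of these steps the half with a reaction energy of -35.3 kcal/mol or under has its saddle points at a median of 38%, the other half at 39%: within a point of each other: in this class the two halves do not part; this step is of the less downhill half. Its class beside two others computed alike, in the order of their median reaction energies; each gives that median and the median of how far the bonds have come at the saddle points: this step's own class, 376 steps: -35.3 kcal/mol, 39%; 153 steps of the kind a hetero-Diels-Alder reaction of a heterodiene with an alkene: -28.7 kcal/mol, 36%; 171 steps of the kind a 1,3-shift of a silyl group from carbon to oxygen: -7.8 kcal/mol, 54%. In this step's class the bonds have come within 3 points of the class's median in eight of ten or more of the steps: so much to allow for on a next step of the class.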